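When the silicon atom of `C[SiH](C)[C@H]1C=CC=C1C=O` leaves its ring carbon, which neighbouring carbon receives it?

The ring holds five carbon atoms and two double bonds. The labelled structure `C[SiH:4](C)[C@H:3]1[CH:6]=[CH:7][CH:5]=[C:9]1C=O` names the atoms. C3 carries a hydrogen and the dimethylsilyl group, whose silicon is Si4. C3 has two ring neighbours. C6 bears a hydrogen and is double-bonded to C7. C9 bears the formyl group and is double-bonded to C5. Each neighbour is a possible landing site for Si4, and the two sites carry different groups.

Path 1 sends silicon to C6: `C[SiH:4](C)[C@H:3]1[CH:6]=[CH:7][CH:5]=[C:9]1C=O>>C[SiH:4](C)[C@@H:6]1[CH:3]=[C:9](C=O)[CH:5]=[CH:7]1`. Si4-C6 forms and Si4-C3 breaks. C3-C9 rises to a double bond, and C7-C5 rises to a double bond. C6-C7 drops to a single bond, and C5-C9 drops to a single bond. The product, `C[SiH:4](C)[C@H:6]1[CH:7]=[CH:5][C:9](C=O)=[CH:3]1`, has silicon and a hydrogen on C6, and the formyl group stays on C9, now a carbon of a double bond.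

Path 2 sends silicon to C9: `C[SiH:4](C)[C@H:3]1[CH:6]=[CH:7][CH:5]=[C:9]1C=O>>C[SiH:4](C)[C@@:9]1(C=O)[CH:3]=[CH:6][CH:7]=[CH:5]1`. Si4-C9 forms and Si4-C3 breaks. C3-C6 rises to a double bond, and C5-C7 rises to a double bond. C9-C5 drops to a single bond, and C7-C6 drops to a single bond. The product, `C[SiH:4](C)[C:9]1(C=O)[CH:3]=[CH:6][CH:7]=[CH:5]1`, has silicon and the formyl group on the same ring carbon, C9, which now has four single bonds.

Si4-C3 breaks on both paths, and silicon keeps its hydrogen and its two methyl groups throughout. The fork lies in the receiving carbon and in the way the double bonds move around the ring. In what comes, by bond order is meant the Wiberg bond order in the IAO basis, at B3LYP-D3(BJ)/def2-SVP. Three things stay open. How far have the silicon-carbon bonds come at each transition state? How high is each barrier? Where do the two transition states differ?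

Take path 1. Its saddle point has 2.22 Å for Si4-C6 and 2.21 Å for Si4-C3 at the transition state of path 1. How far has the new bond come there? Si4-C6 has covered 49% of the way to its product bond order.

Path 2 is next, with silicon bound for the carbon that bears the formyl group. The optimised saddle point has 2.22 Å for Si4-C9 and 2.23 Å for Si4-C3 at the transition state of path 2. And how far has the new bond come on this path? Si4-C9 has covered 51% of the way to its product bond order.

With both saddle points in hand, the energies come in. Here barriers are counted from the reactant at its lowest located minimum; unless something else is named they are given in electronic energy, in the gas phase, at ωB97M-V/def2-TZVP//B3LYP-D3(BJ)/def2-SVP. How high does each path stand? The barrier in electronic energy above the reactant at its lowest located minimum at ωB97M-V/def2-TZVP//B3LYP-D3(BJ)/def2-SVP in the gas phase on path 1, 12.7 kcal/mol, and that on path 2, 13.7 kcal/mol, are about the same. Set side by side, the barrier in electronic energy above the reactant at its lowest located minimum at ωB97M-V/def2-TZVP//B3LYP-D3(BJ)/def2-SVP in the gas phase of path 2 and that of path 1 lie 1.0 kcal/mol apart, which counts as about the same. Which neighbour, then, receives the silicon? Path 1 and path 2 lie too close to name a winner.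

Do the saddle points differ in their place along the path? The transition state is central in both paths. Within each path, does one silicon-carbon bond run ahead of the other? At the transition state of path 1, Si4-C3 and Si4-C6 are about equally far along, and at the transition state of path 2, Si4-C3 and Si4-C9 are about equally far along. How do the two saddle points compare for the bond that breaks on both paths? The two paths are about the same in the Si4-C3 distance and the share of its change in bond order that Si4-C3 has made, all at the transition state.

The paths end in different products, and those have energies of their own. For the two sides of each reaction, the reaction energy in electronic energy between the separate, relaxed molecules of the two sides at ωB97M-V/def2-TZVP//B3LYP-D3(BJ)/def2-SVP in the gas phase on path 2, 4.3 kcal/mol, is higher than that on path 1, 2.5 kcal/mol.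

One comparison remains, at the level used for the geometries: the barrier in electronic energy above the reactant at its lowest located minimum at B3LYP-D3(BJ)/def2-SVP in the gas phase on path 1, 15.4 kcal/mol, and that on path 2, 16.2 kcal/mol, are about the same.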